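The reaction as drawn is `CC(=O)[N-:6][N+:4](C)=[CH2:5].C[C:3](C)=[CH2:9]>>CC(=O)[N:6]1[N:4](C)[CH2:5][C:3](C)(C)[CH2:9]1`. As drawn, from left to right, this step is a 1,3-dipolar cycloaddition of an azomethine imine to an alkene. An acetyl group sits on N6, the nitrogen with the formal negative charge, and its carbonyl carbon is bonded directly to that atom. N6 is bonded to N4, which carries the formal positive charge, a methyl group and a double bond to C5, a methylene carbon. The other molecule is a four-carbon alkene: C3 bears two methyl groups and a double bond to C9, a terminal methylene carbon. The three-atom unit C5, N4, N6 has C5 and N6 as its ends, and these are the atoms that meet the alkene. C5 bonds to C3, the carbon with the two methyl groups, in a new carbon-carbon bond. N6 bonds to C9 in a new carbon-nitrogen bond. C5-N4 drops to a single bond, and C3-C9 drops to a single bond. The product is neutral, with no formal charge on N4 or N6, and it contains a five-membered ring of N6, N4, C5, C3 and C9 with no double bond within the ring. A solvent model enters by single points alone, on the geometries optimised in the gas phase; the zero of every barrier is the separated molecules; all barriers rest on electronic energies from B3LYP-D3(BJ)/def2-SVP. The barrier of this step is 10.1 kcal/mol in the gas phase, 12.1 kcal/mol in a conductor-like polarizable continuum model of acetonitrile; that makes a shift of +2.0 kcal/mol. With 221 steps of this class counted, the median of the shifts is +3.0 kcal/mol, and +1.4 kcal/mol to +5.1 kcal/mol is the span of eight in ten; this step, itself counted, lies within that span. If a further step of this class is in question, the barrier in the gas phase plus 3.0 kcal/mol serves as the estimate of the one in the conductor-like model of acetonitrile, in most cases within 2.1 kcal/mol (so far does the span reach from its median); the margin speaks of the shift alone and leaves open whether the continuum model is right; with 2.1 kcal/mol of margin on 3.0 kcal/mol, eight cases of ten share the sign of the shift, while its size runs from +1.4 kcal/mol to +5.1 kcal/mol. Carried out on this step, the rule gives 10.1 kcal/mol plus 3.0 kcal/mol, that is 13.1 kcal/mol, and the calculation in the conductor-like model of acetonitrile has 12.1 kcal/mol, a distance of 1.0 kcal/mol, inside the margin; without the 3.0 kcal/mol of the rule the gap is 2.0 kcal/mol.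

How often such an estimate holds was counted on some computed cases of the class; for further cases it may hold less often.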